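`c1cc(ccc1C)[S:12](=O)(=[O:3])[NH:10][C@H:15]1[C@@H:13]([O:6][C@@H:11]([C@H:9]([C@@H:8]1[OH:7])[OH:1])[CH2:2]O)[O:4]CCNC(C)=O`

A: Around this sugar ring sit an oxygen on C13 that carries the acetamidoethyl arm, a nitrogen on C15 that carries the toluenesulfonyl group, hydroxyls on C8 and C9, and a hydroxymethyl on C11.

B: Here is the whole molecule: `c1cc(ccc1C)[S:12](=O)(=[O:3])[NH:10][C@H:15]1[C@@H:13]([O:6][C@@H:11]([C@H:9]([C@@H:8]1[OH:7])[OH:1])[CH2:2]O)[O:4]CCNC(C)=O`

A: The moving part is the ring itself, C13-C15-C8-C9-C11-O6, with O6 joined back to C13.

B: What happens here is a tetrahydropyran ring moving out of its chair.

A: What is the calculation built on?

B: Both geometries and energies were taken from OrbMol v2 (a neural network potential).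

A: The forecaster saw only the drawing and the motion, and judged the starting chair about as comfortable as this ring could get, with no axial clashes to relieve. Leaving it, the forecaster reasoned, cost torsional strain as the ring bonds passed through eclipsed arrangements. The forecaster put the barrier somewhat above that of a plain pyranose, as the bulky sulfonyl amide on C15 sat between O4 on C13 and O7 on C8 and, the forecaster mistakenly thought, had to eclipse them at the C13-C15 and C15-C8 bonds; being trans to both oxygens, it could eclipse only the hydrogens on C13 and C8. The forecaster also counted the gas-phase chain of hydrogen bonds around the ring, thinking that the distortion stretched some contacts to O3 or O7 before new ones formed, which added a little further. The twist-boat was judged a true but elevated minimum, having lost the ideal staggering and placed groups such as the one on C15 or the hydroxymethyl C2 in pseudo-axial positions. Part of that cost, in the forecaster's view, came back as O4 gained stabilisation from the ring oxygen O6 and the acetamidoethyl arm folded back onto the ring hydroxyls or the sulfonyl group. The end point was therefore placed moderately above the start, well under the barrier.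

B: The two minima are a chair and a twist-boat. In the chair, O4 on C13 is equatorial, N10 on C15 is equatorial, O7 on C8 is equatorial, O1 on C9 is equatorial and C2 on C11 is equatorial.

A: Where do the energies stand?

B: The zero is the first minimum, with gas-phase electronic energy, unless noted. The ring crosses a saddle point 8.5 kcal/mol above the start in electronic energy, which comes with a barrier of 8.4 kcal/mol in free energy at 298 K, Grimme's treatment of low modes. The path began from one starting conformer.

A: And the forecast of that barrier?

B: The forecast of 11.5 kcal/mol for the barrier in electronic energy came out 3.0 kcal/mol too high.

A: And the end point?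

B: The end lies 2.3 kcal/mol above the start in electronic energy. In free energy at 298 K, the end minus the start is 3.5 kcal/mol. The twist-boat then holds a barrier of 6.2 kcal/mol in electronic energy for the way back. On end minus start in electronic energy the forecaster named 6.0 kcal/mol, which is 3.7 kcal/mol too high.

A: What lies behind these energies?

B: The potential was fitted to ωB97M-V in def2-TZVPD.

A: What of H7 on O7 with the sulfonyl oxygen O3, and of H10 on N10 with O4?

B: The distance H7···O3 is 1.8 Å in the chair, 2.1 Å in the transition state and 3.2 Å in the twist-boat. The contact H10···O4 moves from 2.2 Å in the chair to 3.4 Å in the transition structure and to 4.0 Å in the twist-boat.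

A: Do the groups on the ring take part?

B: The group joined through C8-O7 turns as well, and a turn about C15-N10 comes with the motion.

A: And the ring itself?

B: The ring's puckering amplitude is 0.60 Å in the chair, 0.56 Å in the transition structure and 0.73 Å in the twist-boat.

A: What remains open?

B: Other ways out of this chair, and the other chair, were not computed.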